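Start with the drawn structures. The amino member opens as `C/[CH:9]=[C:5](N)\[C:7](O)=[C:8](/N)O` and the methyl member as `C/[CH:9]=[C:5](C)\[C:7](O)=[C:8](/N)O`. In both, four carbons in a row do the work: C9, C5, C7 and C8. C9 carries a methyl group and a hydrogen. C7 carries a hydroxyl group. C8 carries an amino group and a hydroxyl group. The one thing that changes is the group on C5, an inner carbon of the chain, next to C9.

The two ends of the chain join: C8-C9 forms, and a ring of four carbons closes. C5-C9 drops to a single bond, C7-C8 drops to a single bond, and C7-C5 rises to a double bond. For the amino member the whole step reads `C/[CH:9]=[C:5](N)\[C:7](O)=[C:8](/N)O>>C[C@@H:9]1[C@:8](N)(O)[C:7](O)=[C:5]1N`. C5 itself takes on no new bonding partner; it sits beside one of the two carbons that do.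

What would one expect from the structures alone? The forecaster reasoned that the ends of the chain are alike in both members and that any difference should come from how the group on C5 deals with the shifting double bonds. It reasoned that the lone pair on nitrogen would push electron density into the chain and would make the twisted transition state easier to reach. The forecaster argued that the growing double bond between C5 and C7 would be stabilised by the nitrogen already at the saddle point. Methyl was thought to offer only weak help. The forecaster judged that size would not cancel this benefit. An inner position should give a real but moderate effect. The forecaster therefore expected the amino member to have the lower barrier.

A word on conventions: unless something else is named, an energy here is an electronic energy at ωB97M-V/def2-TZVP on geometries from B3LYP-D3(BJ)/def2-SVP in the gas phase, and a barrier is counted from the minimum at the reactant end of the path. On which member: the blind forecast that the amino member would have the lower barrier holds: the barrier in electronic energy above the minimum at the reactant end of the path at ωB97M-V/def2-TZVP//B3LYP-D3(BJ)/def2-SVP in the gas phase for the methyl member, 45.6 kcal/mol, is higher than that for the amino member, 43.4 kcal/mol. The barrier in electronic energy above the minimum at the reactant end of the path at ωB97M-V/def2-TZVP//B3LYP-D3(BJ)/def2-SVP in the gas phase of the amino member lies 2.2 kcal/mol below that of the methyl member. As for the size of that gap, the blind forecast of 2.0 kcal/mol for the gap by which the amino member would lie below the other, both barriers taken in electronic energy above the minimum at the reactant end of the path at ωB97M-V/def2-TZVP//B3LYP-D3(BJ)/def2-SVP in the gas phase, came out 0.2 kcal/mol too small, which counts as a hit.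

Now to the two transition states, each with its reacting atoms in a ring of four. For what comes next, charges are IAO charges and bond orders are Wiberg bond orders in the IAO basis, at B3LYP-D3(BJ)/def2-SVP. On their place along the path, the transition state is central in both members. The calculation finds that the two members are about the same in the share of its change in bond order that C8-C9 has made and the charge on C8, all at the transition state. The atom next to the changed group is C9, and there the charge on C9 at the transition state of the amino member, -0.26 e, is more negative than that at the transition state of the methyl member, -0.20 e. At the end of the step, the reaction energy in electronic energy between the minima at the two ends of the path at ωB97M-V/def2-TZVP//B3LYP-D3(BJ)/def2-SVP in the gas phase for the amino member, 12.0 kcal/mol, is higher than that for the methyl member, 9.0 kcal/mol.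

Does the charge on C9 go along with the barrier here? In this pair the lower barrier in electronic energy above the minimum at the reactant end of the path at ωB97M-V/def2-TZVP//B3LYP-D3(BJ)/def2-SVP in the gas phase goes with the more negative charge on C9 at the transition state.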